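The reactant `CC(C)C/[CH:8]=[CH:9]\[O:7][CH2:1][CH:3]=[CH2:5]` is an ether whose oxygen O7 joins two unsaturated arms. On one side O7 is bonded to the methylene carbon C1, which carries the vinyl unit made of C3 and the terminal methylene C5. On the other side O7 is bonded to C9, which is doubly bonded to C8, and C8 bears an isobutyl group. In the product `CC(C)C[C@H:8]([CH2:5][CH:3]=[CH2:1])[CH:9]=[O:7]` the carbon C8 is bonded to four different partners: the isobutyl group, a hydrogen, the aldehyde carbon C9 and the methylene C5. The drawn structures therefore fix what must happen. C8-C5 forms. O7-C1 breaks. C9-O7 rises to a double bond, and C1-C3 rises to a double bond as well. C8-C9 drops to a single bond, and C3-C5 drops to a single bond. The reacting atoms C1, C3, C5, C8, C9 and O7 form a ring of six atoms at the transition state, and its shape on the path treated here is a boat.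

From the structures alone a forecaster expected a pericyclic shift of electrons around this ring, and it reasoned that both bond changes would belong to one event with no intermediate on the way to the aldehyde. The forecaster argued that the boat arrangement should cost energy through eclipsing and poorer orbital overlap, and it thought that the isobutyl group on C8 would add to the cost. The forecaster reasoned that the lone pair on oxygen would help the cleavage of the carbon-oxygen bond, so that this bond should change before the new carbon-carbon bond. The forecaster judged that the gain of a carbonyl group would release energy, so it expected an early transition state.

Two conventions come before the numbers: by bond order is meant the Wiberg bond order in the IAO basis, by charge the IAO charge, and what follows is electronic energy at B3LYP-D3(BJ)/def2-SVP in the gas phase wherever nothing else is named, with each barrier counted from the minimum at the reactant end of the path. The place to look on the climb is the pair of atoms at each open end of the ring, O7 with C1 and C8 with C5: at 26% of the stretch of the path in which the bonds change the electronic energy at B3LYP-D3(BJ)/def2-SVP in the gas phase is 28.4 kcal/mol above the minimum at the reactant end of the path, with C8-C5 at 2.62 Å (bond order 0.14), O7-C1 at 1.86 Å (0.55). The top of the path comes next, and the calculation finds a 30.5 kcal/mol barrier in electronic energy above the minimum at the reactant end of the path at B3LYP-D3(BJ)/def2-SVP in the gas phase. A single-point energy on the same geometry yields a 37.0 kcal/mol barrier in electronic energy above the minimum at the reactant end of the path at ωB97M-V/def2-TZVP//B3LYP-D3(BJ)/def2-SVP in the gas phase. On the height of the barrier, the blind forecast of 33.0 kcal/mol for the barrier in electronic energy above the minimum at the reactant end of the path at B3LYP-D3(BJ)/def2-SVP in the gas phase came out 2.5 kcal/mol too high. Where does this summit stand among the bond changes? The transition state lies at 39% of the stretch of the path in which the bonds change. The blind forecast that the transition state would be early does not hold: judged by how far the bond changes have come, the transition state is central. Beyond the summit the thing to watch is the contact between C8 and C5 and what remains between O7 and C1: at 73% of the stretch of the path in which the bonds change the electronic energy at B3LYP-D3(BJ)/def2-SVP in the gas phase is 18.9 kcal/mol above the minimum at the reactant end of the path, with C8-C5 at 2.06 Å (bond order 0.68), O7-C1 at 2.38 Å (0.07). As for the sequence of the two sigma bonds, the blind forecast that O7-C1 would change before C8-C5 along the path holds: along the path C8-C5 lags behind O7-C1. Concerning the profile as a whole, the forecast that the path would run in one stage holds: the path has a single stage.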